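How does the ring open in `CC[C:4]1=[CH:8][S:1][C:9](C)(C)[CH:2]=[CH:6]1>>CC/[C:4]([CH:8]=[S:1])=[CH:6]/[CH:2]=[C:9](C)C`, which bonds change on the way, and how high is the barrier?

Two methyl groups sit on C9, the saturated ring carbon, and C9 is bonded to S1 on one side and to C2 on the other. An ethyl group sits on C4, which is bonded to C8 and C6. C8, C6 and C2 each carry one hydrogen. The drawn ring has six atoms. Comparing the two drawings gives the changes. S1-C9 breaks, and it is the one sigma bond lost. S1-C8 rises to a double bond. C9-C2 rises to a double bond. C6-C4 rises to a double bond. C4-C8 drops to a single bond. C2-C6 drops to a single bond.

The step drawn here, read from left to right, is a six-electron ring opening of a 2H-thiopyran, in which the bond from sulfur to the saturated ring carbon breaks, to an open-chain thiocarbonyl compound with a cis middle double bond.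

From the structures one would expect the closed ring to be the more stable side. The forecaster reasoned that a carbon-sulfur pi bond should be weak and that the conjugation of the open chain should fall short of making up for it. The step should therefore be uphill, and the forecaster inferred that the transition state should lie late. The forecaster thought that the two methyl groups should weaken the breaking bond. The forecaster expected the barrier of this ring to lie somewhat below that of an unsubstituted thiopyran. With only one sigma bond changing, a single transition state should carry the path, and the forecaster concluded that bond breaking and pi redistribution would run in one stage.

Now to the path. Unless something else is named, an energy here is an electronic energy at B3LYP-D3(BJ)/def2-SVP in the gas phase, and a barrier is counted from the minimum at the reactant end of the path. Bond orders are Wiberg bond orders in the IAO basis and charges are IAO charges. The bond to look at is S1-C9.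

3% into the stretch of the path in which the bonds change, the electronic energy at B3LYP-D3(BJ)/def2-SVP in the gas phase stands at 6.2 kcal/mol above the minimum at the reactant end of the path; S1-C9 is 2.02 Å long (bond order 0.89).

Where does the transition state lie? The transition state lies at 70% of the stretch of the path in which the bonds change. How long is S1-C9 there? 70% into the stretch of the path in which the bonds change, the electronic energy at B3LYP-D3(BJ)/def2-SVP in the gas phase stands at 23.9 kcal/mol above the minimum at the reactant end of the path; S1-C9 is 2.64 Å long (bond order 0.28).

How high is the climb? The calculation gives a 32.2 kcal/mol barrier in electronic energy above the minimum at the reactant end of the path at ωB97M-V/def2-TZVP//B3LYP-D3(BJ)/def2-SVP in the gas phase. The path itself carries a 23.9 kcal/mol barrier in electronic energy above the minimum at the reactant end of the path at B3LYP-D3(BJ)/def2-SVP in the gas phase. The blind forecast of 28.0 kcal/mol for the barrier in electronic energy above the minimum at the reactant end of the path at B3LYP-D3(BJ)/def2-SVP in the gas phase came out 4.1 kcal/mol too high. On where the saddle point sits, the blind forecast that the transition state would be late holds: judged by how far the bond change has come at the transition state, 74% (under 40% early, over 60% late), the transition state is late; the per cent of the stretch says where it lies on the way, which is another measure. For the course of the bonds, the blind forecast that the path would run in one stage holds: along the path the bonds change in one stage.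

S1-C9 remains the bond to read on the far side of the saddle point. 98% into the stretch of the path in which the bonds change, the electronic energy at B3LYP-D3(BJ)/def2-SVP in the gas phase stands at 22.4 kcal/mol above the minimum at the reactant end of the path; S1-C9 is 2.89 Å long (bond order 0.10).

At 98% of that stretch the path is not yet at its end: the energy there lies 3.6 kcal/mol above the minimum at the product end of the path. The calculation finds a reaction energy of 18.8 kcal/mol in electronic energy between the minima at the two ends of the path at B3LYP-D3(BJ)/def2-SVP in the gas phase.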